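Look at the groups in `C=[C:6]([O:9]C)[C:2]1(C)C[O:1]1>>C=[C:6]1[O:1]C[C:2]1(C)[O:9]C`. C2 sits in a three-membered ring with O1 and a methylene carbon, and it carries a methyl group. Its neighbour C6 carries the methoxy oxygen O9 and a double bond to a methylene end. Two bonds break, C2-O1 and C6-O9, and two form, C2-O9 and C6-O1. So O1 ends up on C6 and O9 on C2. The epoxide ring gives way to a four-membered ring holding C6, O1, C2 and a methylene carbon, and the methylene end stays on C6 as a double bond.

The forecaster reasoned that C2-O1 would break cheaply, on the mistaken premise that the charge at C2 would spread over C6 and onto O9; in such an allyl cation, conjugation carries the charge to the methylene end of the double bond instead. It reasoned that O9 would lean toward C2 and bridge the two carbons. The forecaster expected O1 to close onto C6 only once O9 had largely moved across, so C6-O9 should break ahead of C6-O1 forming. The forecaster pictured a path that would run in two stages, with opening and bridging followed by closure of the four-membered ring. The forecaster thought the two ends would lie close in energy, so the transition state should sit central between them. It reasoned that separated charge and two breaking carbon-oxygen bonds should push the barrier up.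

Now the path itself. In what comes next, barriers are counted from the minimum at the reactant end of the path; unless something else is named they are given in electronic energy, in the gas phase, at B3LYP-D3(BJ)/def2-SVP. The charges are IAO charges and the bond orders are of Wiberg's kind, in the IAO basis.

Watch the pair C2 and O9 on the computed path: at 1% of the stretch of the path in which the bonds change the electronic energy at B3LYP-D3(BJ)/def2-SVP in the gas phase is 27.2 kcal/mol above the minimum at the reactant end of the path, with C2-O9 at 2.12 Å (bond order 0.05), C6-O1 at 2.52 Å (0.01), C2-O1 at 1.64 Å (0.80), C6-O9 at 1.44 Å (0.94).

Where does the transition state lie? The transition state comes at 48% of the stretch of the path in which the bonds change. Concerning its position, the blind forecast that the transition state would be central holds: the four forming and breaking bonds have made 53% of their change in bond order at the transition state, on average: by that measure (under 40% early, over 60% late) it is central; where it lies on the way, in per cent of the stretch, is another measure.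

The climb in the calculation comes out as a barrier of 90.2 kcal/mol in electronic energy above the minimum at the reactant end of the path at ωB97M-V/def2-TZVP//B3LYP-D3(BJ)/def2-SVP in the gas phase. Beside it stands a barrier of 87.3 kcal/mol in electronic energy above the minimum at the reactant end of the path at B3LYP-D3(BJ)/def2-SVP in the gas phase. The blind forecast of 38.0 kcal/mol for the barrier in electronic energy above the minimum at the reactant end of the path at B3LYP-D3(BJ)/def2-SVP in the gas phase lies 49.3 kcal/mol under the calculated value.

Do the four bonds change together or one after the other? Along the path C2-O1 changes before C6-O1. Of that pair, C2-O1 reaches half of its change at 30% of the stretch of the path in which the bonds change, and C6-O1 reaches half of its change at 67% of that stretch. At C6, the blind forecast that C6-O9 would change before C6-O1 along the path holds: along the path C6-O9 changes before C6-O1. The forecast that the path would run in two stages does not hold: the path runs in one stage.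

Past the saddle, look at C6-O1 and C2-O1: at 74% of the stretch of the path in which the bonds change the electronic energy at B3LYP-D3(BJ)/def2-SVP in the gas phase is 64.4 kcal/mol above the minimum at the reactant end of the path, with C2-O9 at 1.51 Å (bond order 0.86), C6-O1 at 2.03 Å (0.64), C2-O1 at 2.17 Å (0.05), C6-O9 at 2.13 Å (0.11).

At 74% of that stretch the path is not yet at its end: the energy there lies 69.9 kcal/mol above the minimum at the product end of the path. The calculation gives a reaction energy of -5.5 kcal/mol in electronic energy between the minima at the two ends of the path at B3LYP-D3(BJ)/def2-SVP in the gas phase. At this level the step runs further downhill than the forecast of two ends close in energy suggested.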